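I start with what the forecaster could see. It had the two structures, the bonds that change, the level and the medium. It had no number of the calculation. I will read the structures the same way, and I commit to the drawing before anything else.

The step as drawn is `C1CC1[N+:4](=[CH2:5])[O-:8].C[C:6](C)=[CH:2]OC(F)(F)F>>C[C:6]1(C)[O:8][N:4](C2CC2)[CH2:5][C@@H:2]1OC(F)(F)F`. As drawn, from left to right, this step is a 1,3-dipolar cycloaddition of a nitrone to an alkene. Partner A is `[CH2:5]=[N+:4]([O-:8])C1CC1`, which bears N4, C5 and O8, and partner B is `C[C:6](C)=[CH:2]OC(F)(F)F`, which bears C2 and C6.

I go through the atoms one at a time. N4 carries the cyclopropyl group and O8. C5 is a methylene end, joined to N4 by a double bond. C2 bears a hydrogen and the trifluoromethoxy group. C6 bears two methyl groups. C2 and C6 are joined by a double bond. Two bonds form: C5-C2 and O8-C6. The product has a ring of five atoms, made of C5, N4, O8, C6 and C2. C5-N4 drops to a single bond. C2-C6 drops to a single bond. That much is settled by the drawing alone.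

Now I follow the forecaster. The forecaster reasoned that the unsubstituted methylene C5 would be the most exposed end of the dipole. It thought that C2 would be the more open end of the alkene. It expected O8 to have a harder approach to C6, given the two methyl groups there. The forecaster concluded that C5-C2 should be distinctly shorter than O8-C6 at the saddle point. The forecaster pictured bond formation only moderately advanced at that point. It pictured the nitrone only beginning to bend. It concluded that the transition state would be early. The forecaster argued that the pull of the trifluoromethoxy group would raise the barrier. It argued that the difficulty at C6 would raise it as well. It guessed one figure for the barrier and one for each of the two lengths.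

Now the calculation. I want the geometry before any energy, and I take the carbon-carbon contact to begin with. The optimised saddle point has C5-C2 measuring 2.16 Å at the transition state. The forecast of 2.15 Å for C5-C2 was 0.01 Å too short, which counts as a hit. I turn to the contact at the oxygen end, where the structure has O8-C6 measuring 2.13 Å. The forecast of 2.45 Å for O8-C6 was 0.32 Å too long. For scale, I look at the finished ring, which has C5-C2 measuring 1.53 Å at the product end of the path and O8-C6 measuring 1.46 Å.

How far have the bonds come at the saddle point? Bond orders are Wiberg bond orders in the IAO basis, at B3LYP-D3(BJ)/def2-SVP. The two new bonds stand at C5-C2 with a bond order of 0.39 at the transition state and O8-C6 with a bond order of 0.32. Of the bonds already present, the same structure has C5-N4 with a bond order of 1.38, C2-C6 with a bond order of 1.45 and N4-O8 with a bond order of 1.20. C5-C2 has made 40% of its change in bond order. O8-C6 has made 35% of its change in bond order. The two forming bonds have made 38% of their change in bond order on average. Along the path the bonds change in one stage. As to where the saddle point lies, the blind forecast that the transition state would be early holds: the saddle point is early.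

I move to the energies: the level is ωB97M-V/def2-TZVP//B3LYP-D3(BJ)/def2-SVP in the gas phase, the energies are given in electronic energy and a barrier is counted from the separated molecules, unless something else is named. The path computed for this step runs through the exo saddle point.

The orbitals come next, one partner at a time. Partner A has the HOMO of partner A at -6.1 eV at B3LYP-D3(BJ)/def2-SVP and the LUMO of partner A at -0.8 eV at B3LYP-D3(BJ)/def2-SVP. Partner B has the HOMO of partner B at -6.8 eV at B3LYP-D3(BJ)/def2-SVP and the LUMO of partner B at 0.2 eV at B3LYP-D3(BJ)/def2-SVP. Across the two partners, the gap from the HOMO of partner B to the LUMO of partner A at B3LYP-D3(BJ)/def2-SVP, 6.0 eV, is smaller than the gap from the HOMO of partner A to the LUMO of partner B at B3LYP-D3(BJ)/def2-SVP, 6.3 eV.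

Then I ask what each partner pays to reach its shape at the saddle point. Partner A needs 18.0 kcal/mol of electronic energy to distort partner A into its transition-state shape at B3LYP-D3(BJ)/def2-SVP in the gas phase. Partner B needs 12.2 kcal/mol of electronic energy to distort partner B into its transition-state shape at B3LYP-D3(BJ)/def2-SVP in the gas phase. Against those costs I set the contact between them, where the calculation has an electronic interaction energy of -18.8 kcal/mol between the two distorted partners at the transition state at B3LYP-D3(BJ)/def2-SVP in the gas phase.

Over the whole step, the computed balance is a reaction energy of -36.5 kcal/mol between the separate, relaxed molecules of the two sides, in electronic energy at ωB97M-V/def2-TZVP//B3LYP-D3(BJ)/def2-SVP in the gas phase.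

The height of the climb is what I have left. There are two figures for it. One is a barrier that comes to 11.5 kcal/mol above the separated molecules, in electronic energy at B3LYP-D3(BJ)/def2-SVP in the gas phase. The other is a barrier that comes to 16.0 kcal/mol above the separated molecules, in electronic energy at ωB97M-V/def2-TZVP//B3LYP-D3(BJ)/def2-SVP in the gas phase. The blind forecast of 13.5 kcal/mol for the barrier in electronic energy above the separated molecules at ωB97M-V/def2-TZVP//B3LYP-D3(BJ)/def2-SVP in the gas phase was 2.5 kcal/mol too low.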